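The bonds to be made in `C[Si](C)(C)[C:4]1=[CH:9]C[CH:5]=[CH:3]1.FC(F)[CH:7]=[O:2]>>C[Si](C)(C)[C:4]1=[CH:3][C@@H:5]2C[C@H:9]1[O:2][C@H:7]2C(F)F` are C5-C7 and C9-O2. As drawn, from left to right, this step is a hetero-Diels-Alder reaction of a diene with a heterodienophile. C7-O2 drops to a single bond. In the five-membered ring, C5-C3 and C4-C9 each drop to a single bond, and C3-C4 rises to a double bond. C5 and C9 are the two ends of the diene, and they take the new bonds: C5 to the aldehyde carbon C7, C9 to the aldehyde oxygen O2. The trimethylsilyl group stands on C4, next to C9, and the difluoromethyl group stands on C7. The ring methylene carbon between C5 and C9 takes part in neither new bond and ends up as the one-atom bridge of the bicyclic product.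

The saddle point of this step is of the exo type, with the difluoromethyl group as the reference group, and at it the reacting atoms form a ring of six atoms. This saddle point and the minima on both sides were optimised at B3LYP-D3(BJ)/def2-SVP; every other level here is a single point on those geometries. How high is the barrier on these structures? What happens to that number when only the basis set is exchanged, when only the functional is exchanged, and when both are? And what of the reaction energy? Throughout, the setting, unless another is named: electronic energy, B3LYP-D3(BJ)/def2-SVP, the gas phase, with a barrier measured from the separated molecules.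

The first single point keeps the functional and takes another basis set, and set against B3LYP-D3(BJ)/def2-SVP, B3LYP-D3(BJ)/6-31G(d)//B3LYP-D3(BJ)/def2-SVP lowers the barrier, counted from the separated molecules, by 1.2 kcal/mol; both barriers are in electronic energy in the gas phase. The second takes another functional on the basis set of the geometry's level, and set against B3LYP-D3(BJ)/def2-SVP, PBE0-D3(BJ)/def2-SVP//B3LYP-D3(BJ)/def2-SVP lowers the barrier, counted from the separated molecules, by 2.8 kcal/mol; both barriers are in electronic energy in the gas phase. The third keeps that second functional and takes another basis set, and set against B3LYP-D3(BJ)/def2-SVP, PBE0-D3(BJ)/def2-TZVP//B3LYP-D3(BJ)/def2-SVP moves the barrier, counted from the separated molecules, by 0.7 kcal/mol: the two values count as about the same; both barriers are in electronic energy in the gas phase. The fourth returns to the basis set of the geometry's level with yet another functional, and set against B3LYP-D3(BJ)/def2-SVP, ωB97X-D/def2-SVP//B3LYP-D3(BJ)/def2-SVP raises the barrier, counted from the separated molecules, by 2.9 kcal/mol; both barriers are in electronic energy in the gas phase.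

Which barriers stand behind these shifts? Level after level on the same structures (the saddle point and the minima on both sides, from B3LYP-D3(BJ)/def2-SVP), the barrier in electronic energy above the separated molecules in the gas phase reads 9.0 kcal/mol at B3LYP-D3(BJ)/def2-SVP, 7.8 kcal/mol at B3LYP-D3(BJ)/6-31G(d), 6.2 kcal/mol at PBE0-D3(BJ)/def2-SVP, 9.7 kcal/mol at PBE0-D3(BJ)/def2-TZVP and 11.9 kcal/mol at ωB97X-D/def2-SVP.

Now the reaction energies. The step from the two reactants to the bicyclic product carries a -19.5 kcal/mol reaction energy at B3LYP-D3(BJ)/def2-SVP in the gas phase, in electronic energy, between the separate, relaxed molecules of the two sides. The first single point assigns it a -20.3 kcal/mol reaction energy at B3LYP-D3(BJ)/6-31G(d)//B3LYP-D3(BJ)/def2-SVP in the gas phase, in electronic energy, between the separate, relaxed molecules of the two sides. The second brings a -28.1 kcal/mol reaction energy at PBE0-D3(BJ)/def2-SVP//B3LYP-D3(BJ)/def2-SVP in the gas phase, in electronic energy, between the separate, relaxed molecules of the two sides. The third brings a -22.1 kcal/mol reaction energy at PBE0-D3(BJ)/def2-TZVP//B3LYP-D3(BJ)/def2-SVP in the gas phase, in electronic energy, between the separate, relaxed molecules of the two sides. The fourth closes the series with a -24.1 kcal/mol reaction energy at ωB97X-D/def2-SVP//B3LYP-D3(BJ)/def2-SVP in the gas phase, in electronic energy, between the separate, relaxed molecules of the two sides.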